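The exam question asks for the path of `CS(=O)(=O)[N:4]=[N+:3]=[N-:9].C/[CH:6]=[CH:2]\C=O>>CS(=O)(=O)[N:4]1[N:3]=[N:9][C@@H:6](C)[C@H:2]1C=O`: which bonds change, where the transition state lies, and how high the barrier is. The ring in which the bonds change has five atoms: N4, N3 and N9 of the azide chain in `CS(=O)(=O)[N:4]=[N+:3]=[N-:9]`, and C6 and C2 of the double bond in `C/[CH:6]=[CH:2]\C=O`. N4 carries the sulfonyl group, N3 is the middle nitrogen with a formal positive charge, and N9 is the terminal nitrogen with a formal negative charge. C6 carries the methyl group and C2 the carbonyl group. Two bonds form, N4-C2 and N9-C6. Each new bond joins a nitrogen to a carbon, so the chain of three nitrogens and the pair of carbons close into one ring. C2-C6 drops to a single bond, and N4-N3 drops to a single bond. N3-N9 is drawn as a double bond on both sides of the arrow, and the formal charges on N3 and N9 are gone in `C[C@@H]1N=NN(S(C)(=O)=O)[C@@H]1C=O`. As drawn, from left to right, this step is a 1,3-dipolar cycloaddition of an azide to an alkene.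

To read the path, two conventions are needed. Here energies are given in electronic energy at B3LYP-D3(BJ)/def2-SVP in the gas phase and a barrier is counted from the complex of the two partners, unless something else is named. Bond orders are Wiberg bond orders in the IAO basis. Now look at the pairs N4, C2 and N9, C6: at 23% of the stretch of the path in which the bonds change, the electronic energy at B3LYP-D3(BJ)/def2-SVP in the gas phase is 19.1 kcal/mol above the complex of the two partners, with N4-C2 at 2.38 Å (bond order 0.12), N9-C6 at 2.25 Å (0.18).

Where does the transition state lie? The transition state is reached at 46% of the stretch of the path in which the bonds change. How high does the energy stand at that point? The calculation gives a barrier of 23.9 kcal/mol at B3LYP-D3(BJ)/def2-SVP in the gas phase, in electronic energy, above the complex of the two partners. Beside it stands a barrier of 28.1 kcal/mol at ωB97M-V/def2-TZVP//B3LYP-D3(BJ)/def2-SVP in the gas phase, in electronic energy, above the complex of the two partners. The transition state is s-trans: the carbonyl group on C2 has its oxygen on the side of its bond to C2 away from the double bond C2-C6. How far have the two forming bonds come at the transition state? Early or late is judged here by the bond orders: on average the two forming bonds have come 40% of their way at the transition state (early under 40%, late over 60%), which makes it central; the place on the way, in per cent of the stretch, is a second measure. Along the path the bonds change in one stage.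

Now look again at N4-C2 and N9-C6: at 98% of the stretch of the path in which the bonds change, the electronic energy at B3LYP-D3(BJ)/def2-SVP in the gas phase is 0.8 kcal/mol above the complex of the two partners, with N4-C2 at 1.61 Å (bond order 0.86), N9-C6 at 1.51 Å (0.95). The path goes on beyond the point at 98% of that stretch: the energy there is still 12.5 kcal/mol above the minimum at the product end of the path. The step has a reaction energy of -11.7 kcal/mol at B3LYP-D3(BJ)/def2-SVP in the gas phase, in electronic energy, between the minima at the two ends of the path. This step's reaction energy is better taken from ωB97M-V/def2-TZVP, which on the same geometries gives -19.5 kcal/mol.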